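How much bonding joins the two partners at the transition state of this step, and how high does that transition state stand? Look at the reaction as drawn: `c1cc(NC(OC[CH:7]=[CH2:2])=O)cc2c1nc(s2)NC(C1CCCCC1)=O.[O-:8][N+:1]#[C:9]c1ccc(F)cc1>>c1c(ccc(F)c1)[C:9]1[CH2:2][C@@H:7]([O:8][N:1]=1)COC(=O)Nc1cc2c(cc1)nc(NC(C1CCCCC1)=O)s2`. The drawing shows a cycloaddition of a nitrile oxide to a terminal alkene.

Now read the structures with me. In the substrate, C2 is the terminal methylene carbon of the double bond, and C7 is its neighbour, which carries the methylene group tied to the oxygen of the side chain. In the fluorophenyl nitrile oxide, C9 bears the fluorophenyl ring, N1 carries the formal positive charge and O8 the formal negative charge. What has to form? Two bonds: C2-C9 forms and C7-O8 forms. The product holds a new five-membered ring. What has to break? As drawn, no bond breaks outright; C2-C7 becomes single and C9-N1 drops to a double bond.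

So take three questions to the transition state. How long are the two new bonds there? How much bonding do they carry? Which partner gives electrons? A neural network potential named OrbMol v2 yielded coordinates and energies. The potential stands in for ωB97M-V/def2-TZVPD. A small network trained on similar steps at the potential's target DFT level corrected geometries and energies alike.

The optimised structure shows lengths of 2.21 Å for C2-C9 and 2.27 Å for C7-O8 in the transition state. Compare the product, with C2-C9 measuring 1.51 Å at the product end of the path and C7-O8 measuring 1.44 Å at the path's product end. How much bonding is in those two contacts? For that, GFN2-xTB supplied the Wiberg bond orders and the charges. At the saddle point you find a bond order of 0.25 for C2-C9 in the transition state and a bond order of 0.18 for C7-O8. And inside the partners? There you read a bond order of 1.71 for C2-C7, a bond order of 2.06 for C9-N1 and a bond order of 1.40 for N1-O8.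

Which partner gives electrons, then? The substrate has given up electron density at the transition state, and the fluorophenyl nitrile oxide has taken up electron density at the transition state.

Now, how high does this structure stand? Energies are gas-phase electronic energy, measured from the complex of the two partners. The climb comes out as an activation barrier of 16.5 kcal/mol. And where does the step finish? For the whole step you get a -47.3 kcal/mol reaction energy between the path's two minima. The barrier starts from a single conformer and arrangement of the partners, and a lower one is not ruled out.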